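How high is the barrier for this step, and what does its transition state look like: `CC(=O)[C:6]#[N+:3][N-:8]C.C/[CH:4]=[CH:1]/C>>CC(=O)[C:6]1=[N:3][N:8](C)[C@H:1](C)[C@H:4]1C`?

On seeing the structures, the forecaster thought of the acetyl group on C6 as the feature that would pull electron density away and lower the empty orbital of that molecule. Before following that thought any further, let us put names to what is drawn.

The step drawn here, read from left to right, is a 1,3-dipolar cycloaddition of a nitrile imine to an alkene.

Partner A is `C[N-:8][N+:3]#[C:6]C(C)=O`, which bears N3, C6 and N8, and partner B is `C/[CH:4]=[CH:1]/C`, which bears C1 and C4.

In the drawing, C6 carries the acetyl group, N8 carries a methyl group, and C1 and C4 each carry a methyl group. Two bonds form, C6-C4 and N8-C1, and a ring of five atoms closes. C4-C1 drops to a single bond, and C6-N3 drops from a triple to a double bond.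

Now back to the forecaster, who had only these structures to go on. The forecaster reasoned that C6 would be the more electrophilic end of partner A. It reasoned that the methyl group on N8 would keep that nitrogen nucleophilic and relatively unreactive toward a plain alkene. The forecaster judged partner B to be a mildly electron-rich alkene, and it expected the filled orbital of partner B to feed the empty orbital of partner A at C6. From this the forecaster expected an unequal transition state: C6-C4 should be the shorter of the two forming bonds, and N8-C1 should stay the longer one.

The barrier came from a separate weighing. The forecaster thought the methyl groups on both alkene carbons would add some cost. It judged the electronic mismatch to be mild and that cost to be moderate, and it guessed a single figure for the barrier from these two judgements. The forecaster expected a strongly exothermic step, and it concluded that the transition state should sit early with both forming bonds still long.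

Now let us go to the calculation, and begin with the geometry. The saddle point that connects the two sides has a single imaginary frequency of 241i cm-1. At the carbon end of partner A, the optimised structure has C6-C4 measuring 2.20 Å at the transition state. The forecast of 2.15 Å for C6-C4 is 0.05 Å shorter than the calculated value and counts as a hit. At the nitrogen end, the same structure has N8-C1 measuring 2.82 Å. The forecast of 2.45 Å for N8-C1 is 0.37 Å shorter than the calculated value. For scale, the ring of the product has C6-C4 measuring 1.52 Å at the product end of the path and N8-C1 measuring 1.48 Å.

Lengths alone give only part of the answer, so look at the bonding as well. The bond orders are of Wiberg's kind, in the IAO basis and the charges are IAO charges, at B3LYP-D3(BJ)/def2-SVP. The bond order of N8-C1 at the transition state, 0.10, is smaller than that of C6-C4, 0.25. Measured against the product, C6-C4 has covered 25% of the way to its product bond order at the transition state, and N8-C1 has covered 10% of the way to its product bond order. The two forming bonds have made 18% of their change in bond order on average. The bonds of the starting molecules respond as well, with a bond order of 1.88 for C6-N3, a bond order of 1.67 for C4-C1 and a bond order of 1.54 for N8-N3.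

Next comes the place of the saddle point on the path. The blind forecast that the transition state would be early holds: this is an early transition state.

The motion across the saddle point fills in the rest of the picture. C6-C4 makes up 89% of the stretching of the two forming bonds in the imaginary mode, and N8-C1 makes up 11% of the stretching of the two forming bonds in the imaginary mode. The two forming bonds show a synchronicity of 0.56 at the transition state. The path runs in two stages through a single transition state, with no minimum between them. Along the path C6-C4 changes before N8-C1.

The energies come in now. Unless something else is named, an energy here is an electronic energy at ωB97M-V/def2-TZVP on geometries from B3LYP-D3(BJ)/def2-SVP in the gas phase and a barrier is counted from the separated molecules. Start with the orbitals of the separate molecules. Partner A offers the HOMO of partner A at -6.5 eV at B3LYP-D3(BJ)/def2-SVP and the LUMO of partner A at -1.6 eV at B3LYP-D3(BJ)/def2-SVP. Partner B offers the HOMO of partner B at -6.6 eV at B3LYP-D3(BJ)/def2-SVP and the LUMO of partner B at 0.7 eV at B3LYP-D3(BJ)/def2-SVP. The gap from the HOMO of partner A to the LUMO of partner B at B3LYP-D3(BJ)/def2-SVP, 7.2 eV, is larger than the gap from the HOMO of partner B to the LUMO of partner A at B3LYP-D3(BJ)/def2-SVP, 5.0 eV.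

Reshaping the molecules for the saddle point has its price, and the electronic distortion energy of partner A at B3LYP-D3(BJ)/def2-SVP in the gas phase, 13.9 kcal/mol, is larger than that of partner B, 2.3 kcal/mol. Against that price stands an electronic interaction energy of -15.4 kcal/mol between the two distorted partners at the transition state at B3LYP-D3(BJ)/def2-SVP in the gas phase. The step as a whole comes to a reaction energy of -73.5 kcal/mol at ωB97M-V/def2-TZVP//B3LYP-D3(BJ)/def2-SVP in the gas phase, in electronic energy, between the separate, relaxed molecules of the two sides.

That leaves the height of the climb, which was your question at the start. With the saddle point and the minima on both sides kept as optimised at B3LYP-D3(BJ)/def2-SVP, the barrier in electronic energy above the separated molecules in the gas phase comes to 3.6 kcal/mol at B3LYP-D3(BJ)/def2-TZVP, 4.6 kcal/mol at M06-2X/6-311+G(d,p) and 5.3 kcal/mol at ωB97M-V/def2-TZVP. The blind forecast of 13.0 kcal/mol for the barrier in electronic energy above the separated molecules at ωB97M-V/def2-TZVP//B3LYP-D3(BJ)/def2-SVP in the gas phase lies 7.7 kcal/mol over the calculated value.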